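`C[C:5]1=[CH:3]C[CH:1]=[CH:2]1.CCC[CH:8]=[O:9]`

Let us look first at what sits on the reacting atoms. The five-membered ring carries a methyl group on C5, right next to the diene end C3, and the other end, C1, has a hydrogen and no substituent. In the partner, C8 carries the propyl chain and a hydrogen, and O9 is double-bonded to it. So we write the step on the board: `C[C:5]1=[CH:3]C[CH:1]=[CH:2]1.CCC[CH:8]=[O:9]>>CCC[C@@H:8]1[C@H:3]2C[C@H:1]([CH:2]=[C:5]2C)[O:9]1`.

The step drawn here, read from left to right, is a hetero-Diels-Alder reaction of a diene with a heterodienophile.

We read the changes off the drawing. C3-C8 and C1-O9 are the new bonds. C3-C5 drops to a single bond, C2-C1 drops to a single bond, C5-C2 rises to a double bond and C8-O9 drops to a single bond.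

How high should this climb stand? The forecaster reasoned that an aldehyde carbonyl was a poor partner for a simple hydrocarbon diene. It expected the uncatalysed barrier to stand above that of an ordinary all-carbon case. Where the step ends is our second question. The forecaster reasoned that two pi bonds would become two sigma bonds. It expected a downhill step with a smaller gain than an all-carbon case because the strong carbonyl pi bond would be lost.

Let us fix the convention for everything that goes on the board: unless the sentence names something else, read every energy as electronic energy at ωB97M-V/def2-TZVP on geometries from B3LYP-D3(BJ)/def2-SVP in the gas phase and every barrier as measured from the separated molecules. For our saddle point the calculation finds a barrier that comes to 20.2 kcal/mol in electronic energy above the separated molecules at ωB97M-V/def2-TZVP//B3LYP-D3(BJ)/def2-SVP in the gas phase. The blind forecast of 27.0 kcal/mol for the barrier in electronic energy above the separated molecules at ωB97M-V/def2-TZVP//B3LYP-D3(BJ)/def2-SVP in the gas phase came out 6.8 kcal/mol too high.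

Now we walk through the kinds of energy, starting from that bare electronic value. With zero-point energy we write a barrier that comes to 22.5 kcal/mol in electronic energy with zero-point energy above the separated molecules at ωB97M-V/def2-TZVP//B3LYP-D3(BJ)/def2-SVP in the gas phase. Enthalpy brings a barrier that comes to 21.7 kcal/mol in enthalpy above the separated molecules at ωB97M-V/def2-TZVP//B3LYP-D3(BJ)/def2-SVP in the gas phase. Free energy comes next, with a barrier that comes to 35.2 kcal/mol in free energy (harmonic, 1 atm) above the separated molecules at ωB97M-V/def2-TZVP//B3LYP-D3(BJ)/def2-SVP in the gas phase. Treating the low modes after Grimme, we have a barrier that comes to 35.9 kcal/mol in free energy (low modes after Grimme, 1 atm) above the separated molecules at ωB97M-V/def2-TZVP//B3LYP-D3(BJ)/def2-SVP in the gas phase. The standard state of a free energy for dissolved species is the reference concentration at which each molecule is counted, a molar scale in place of the pressure scale of a gas. On that footing we have a barrier that comes to 33.4 kcal/mol in free energy (harmonic, 1 M) above the separated molecules at ωB97M-V/def2-TZVP//B3LYP-D3(BJ)/def2-SVP in the gas phase, and beside it stands a barrier that comes to 34.1 kcal/mol in free energy (low modes after Grimme, 1 M) above the separated molecules at ωB97M-V/def2-TZVP//B3LYP-D3(BJ)/def2-SVP in the gas phase.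

So far every count starts from the separated molecules. There is a second place to start from. Counting from the complex, we arrive at a barrier that comes to 24.2 kcal/mol in electronic energy above the complex of the two partners at ωB97M-V/def2-TZVP//B3LYP-D3(BJ)/def2-SVP in the gas phase. In free energy the same start gives a barrier that comes to 28.2 kcal/mol in free energy (harmonic, 1 atm) above the complex of the two partners at ωB97M-V/def2-TZVP//B3LYP-D3(BJ)/def2-SVP in the gas phase. Counted from the complex of the two partners the barrier in electronic energy at B3LYP-D3(BJ)/def2-SVP in the gas phase is 5.2 kcal/mol higher than counted from the separated molecules. Keep basis-set superposition in mind: with a double-zeta basis, partners that sit close use each other's basis functions, so the complex and the saddle point both come out a few kcal/mol too low relative to the separated molecules.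

Now to where the step leads. The path ends at a reaction energy of -7.9 kcal/mol in electronic energy between the minima at the two ends of the path at ωB97M-V/def2-TZVP//B3LYP-D3(BJ)/def2-SVP in the gas phase. We also note a reaction energy of -4.5 kcal/mol in electronic energy between the minima at the two ends of the path at B3LYP-D3(BJ)/def2-SVP in the gas phase. We finish on a reaction energy of -12.0 kcal/mol in electronic energy between the separate, relaxed molecules of the two sides at ωB97M-V/def2-TZVP//B3LYP-D3(BJ)/def2-SVP in the gas phase. The blind forecast of -10.0 kcal/mol for the reaction energy in electronic energy between the separate, relaxed molecules of the two sides at ωB97M-V/def2-TZVP//B3LYP-D3(BJ)/def2-SVP in the gas phase came out 2.0 kcal/mol too high, which counts as a hit.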